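The question is how high the barrier of the step `[nH]1c(c(c([nH]c1=O)C)/[CH:7]=[CH:3]/C(=O)N[C@@H](CO)CSC)=O.[CH:4]1=[CH:2][CH:9]=[CH:1]C1.N(C(=S)Nc1cc(cc(c1)C(F)(F)F)C(F)(F)F)C1CCCCC1>>[C@@H:4]12[C@H:7]([C@@H:3]([C@@H:1](C1)[CH:9]=[CH:2]2)C(N[C@H](CSC)CO)=O)c1c([nH]c(=O)[nH]c1C)=O.FC(c1cc(NC(=S)NC2CCCCC2)cc(C(F)(F)F)c1)(F)F` stands, and how long C7-C4 and C3-C1 are at the saddle point.

The forecaster could see the structures and the bonds that change, but it could see no number of the calculation. As drawn, the step is a Diels-Alder reaction of an unsaturated carbonyl compound with a thiourea or squaramide beside it. In the substrate, C3 bears the amide carbonyl and C7 bears a ring with a methyl group and two carbonyl groups. Two bonds form, C7-C4 and C3-C1. In the reactants C3-C7, C4-C2 and C9-C1 are drawn double and C2-C9 single; in the product C2-C9 is drawn double and the other three single. The aryl cyclohexyl thiourea is drawn the same on both sides.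

The forecaster reasoned that the amide would make C7 the electrophilic terminus. It expected a weak contact from the thiourea to the amide to reinforce this. It expected C7-C4 to run ahead of C3-C1 in the transition state, with the substitution at C7 offsetting part of that polarization.

The forecaster judged the secondary amide a rather weak acceptor. It reasoned that activation by the thiourea would remove part of the barrier. It expected the ring at C7 to twist out of the plane of the alkene, which would limit conjugation. It expected that lost conjugation and the substitution at C7 to add some of the barrier back. It pictured the reactants as one assembly with the diene nearby, so the barrier should gain nothing from association.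

Now the energies. Both geometries and energies are those of the neural network potential OrbMol v2. The potential approximates ωB97M-V with def2-TZVPD. Geometries and energies both include a correction from a small network trained on like steps at the potential's target DFT level. Values are gas-phase electronic energy, measured from the path's first minimum; in that minimum the molecules form a single complex. The step as drawn carries a reaction energy of -17.1 kcal/mol, from the first minimum to the last, where the products stay together as one complex. The calculation arrives at a 22.8 kcal/mol barrier. The blind forecast of 17.0 kcal/mol for the barrier lies 5.8 kcal/mol under the calculated value. Just one starting arrangement and conformer of the partners was followed.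

Next come the bonds. Bond orders are Wiberg values, by GFN2-xTB. The new bonds show a C7-C4 bond order of 0.36 at the saddle and a C3-C1 bond order of 0.29. The alkene bond of the substrate shows a C3-C7 bond order of 1.40. The bonds of the diene show a C4-C2 bond order of 1.44, a C2-C9 bond order of 1.41 and a C9-C1 bond order of 1.47.

The lengths remain. For comparison, the calculation gives C7-C4 at 1.57 Å at the end of the path and C3-C1 at 1.57 Å at the product end of the path. The computed saddle point shows C7-C4 at 2.13 Å. The guess of 2.18 Å for C7-C4 is 0.05 Å longer than the calculated value. The other new bond appears as C3-C1 at 2.25 Å in the transition state. The forecast of 2.30 Å for C3-C1 is 0.05 Å longer than the calculated value. Not drawn is a hydrogen bond at all three points, from a hydrogen on nitrogen of the aryl cyclohexyl thiourea to a hydroxyl oxygen. The carbonyl group on the alkene lies under the diene (endo), and the other approach is not told here.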